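`O=C1N2C[C@@H]2[CH2:4][NH:6]1>>[H][H].[O-]C1=[N+]2C[C@@H]2[C-:4]=[NH+:6]1` is the first reaction and `CO[CH:8]1[CH2:5][N:7](C)[CH2:11]1>>CO[CH:8]=[CH2:11].C[N:7]=[CH2:5]` is the second reaction. Which of the two has the higher barrier, the departure of a hydrogen molecule from one carbon of a bicyclic urea or the splitting of an azetidine ring into a vinyl ether and an imine, in electronic energy and in free energy, and how wide is the gap between them in each?

The first reaction starts from one molecule, `O=C1N2C[C@@H]2[CH2:4][NH:6]1`. Its carbonyl carbon carries two nitrogens, the arrangement of a urea, and both nitrogens belong to a ring of five atoms that also holds two other carbons. One of these nitrogens is shared with a ring of three atoms, an aziridine made of that nitrogen, a methylene group and a stereocentre that bears one hydrogen. The other nitrogen is N6, and it bears one hydrogen. C4 is the methylene carbon that links N6 to the stereocentre, and H4a and H4b are its two hydrogens. The molecule holds six bonds to hydrogen: two on the aziridine methylene, one on the stereocentre, two on C4 and one on N6. C4-H4a breaks, C4-H4b breaks and H4a-H4b forms; both hydrogens leave the same carbon and end bonded to each other in `[H][H]`. N6-C4 rises to a double bond. The three bonds among C4, H4a and H4b close a ring of three atoms, and N6 stands outside it. The heavy-atom product is `[O-]C1=[N+]2C[C@@H]2[C-:4]=[NH+:6]1`. Both rings and the stereocentre are kept in it. C4 has no hydrogen left and is drawn with a negative charge, while N6 keeps its hydrogen and is drawn with a positive charge. The oxygen, doubly bonded in the reactant, is drawn singly bonded with a negative charge, and the former carbonyl carbon is drawn with a double bond to the aziridine nitrogen, which takes the other positive charge.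

The second reaction also starts from one molecule, `CO[CH:8]1[CH2:5][N:7](C)[CH2:11]1`. It is an azetidine, a saturated ring of one nitrogen and three carbons. N7 is the ring nitrogen and bears a methyl group. C5 and C11 are the two methylene carbons bonded to N7, and C8, bonded to both C5 and C11, bears one hydrogen and a methoxy group. Eleven bonds to hydrogen can be counted: three in each methyl group, two each on C5 and C11 and one on C8. C8-C5 breaks and N7-C11 breaks; these are two ring bonds that share no atom. C8-C11 rises to a double bond and C5-N7 rises to a double bond. The four bonds that change are the four sides of the ring. The fragments are `CO[CH:8]=[CH2:11]`, a vinyl ether that carries C8, C11 and the methoxy group, and `C[N:7]=[CH2:5]`, an imine that carries C5, N7 and the methyl group. Neither bears a formal charge, and every one of the eleven bonds to hydrogen of the reactant is still present in them.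

Read side by side, the drawings show several likenesses. Each reactant is a single molecule with a small nitrogen-containing ring, and each reaction ends in two separate molecules. They part in much else. In the hydrogen expulsion the ring skeleton stays whole, the bonds that break run from carbon to hydrogen, a bond forms between the two hydrogens, and the heavy product is drawn with four charged atoms. In the ring cleavage the ring itself is taken apart, the bonds that break join carbon to carbon and nitrogen to carbon, the hydrogens all stay where they were, and both products are drawn uncharged. Read off the lists of changing bonds, in the first reaction a hydrogen is among the atoms whose bonds form or break, in the second reaction none is; both start from one molecule and end as more than one.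

Each barrier is counted from the minimum at the reactant end of the path; all stand at ωB97M-V/def2-TZVP on geometries from B3LYP-D3(BJ)/def2-SVP in the gas phase. A frequency calculation at B3LYP-D3(BJ)/def2-SVP gives the zero-point and thermal terms; the temperature is 298.15 K. The barrier of the first reaction, kind by kind, in kcal/mol: 87.9 (electronic energy), 81.6 (with zero-point energy), 81.6 (enthalpy), 81.7 (free energy, harmonic, 1 atm), 81.7 (free energy, low modes after Grimme, 1 M). The second reaction's barrier in kcal/mol: electronic energy 90.1; with zero-point energy 86.3; enthalpy 86.7; free energy (harmonic, 1 atm) 85.8; free energy (low modes after Grimme, 1 M) 85.8. Moving the standard state from 1 atm to 1 M leaves both free-energy barriers as they are: in each reaction one species goes in and one saddle point comes out. Apart from the standard state, the last step moves the first reaction's barrier by 0.0 and the second's by 0.0 kcal/mol: the low modes' treatment after Grimme.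

Between the expulsion of the hydrogen molecule and the cleavage of the azetidine, the calculation finds that the second reaction's barrier is the higher in both: by 2.2 kcal/mol in electronic energy and by 4.1 kcal/mol in free energy (low modes after Grimme, 1 M), a gap wider by 1.9 kcal/mol. For the departure of H4a and H4b from C4, -6.3 kcal/mol is the first reaction's zero-point step; the 184 reactions from one molecule, where two hydrogens leave carbon as a hydrogen molecule, have a median of -6.3, with the first tenth at -7.2 and the last at -5.0 kcal/mol: it lies between the two tenths. Around the ring of C8, C5, N7 and C11, -3.8 kcal/mol is the second reaction's zero-point step; the 2,894 reactions from one molecule with no hydrogen among the atoms whose bonds form or break, whose changing bonds close a ring of four, have a median of -1.9, with the first tenth at -3.3 and the last at -0.8 kcal/mol: it lies below the first. With hydrogen expulsion placed beside ring cleavage, the computed result is that adding zero-point energy moves the first reaction's barrier by -6.3 and the second reaction's by -3.8 kcal/mol: the first reaction's step is the lower by 2.5 kcal/mol. Counted off the drawings, six bonds to hydrogen stand in the bicyclic urea and eleven in the azetidine, and above 2,500 cm-1 the first reaction has six modes in the reactant and four at the saddle point, the second eleven and eleven; in both the first count equals the number of bonds to hydrogen atoms. C4-H4a breaks and C4-H4b breaks in the hydrogen expulsion; the modes above 2,500 cm-1 move the first reaction's barrier by -8.7 and the second's by +0.3 kcal/mol: the first reaction's part is the lower by 9.0 kcal/mol; all other modes together move the first's by +2.4 and the second's by -4.1 kcal/mol. For the pairing of a hydrogen expulsion with a skeletal cleavage, the zero-point step is the lower where a hydrogen is among the atoms whose bonds form or break, as in 78 of 100 pairs of this kind. The modes above 2,500 cm-1 are the stretches of the bonds to hydrogen; in the first reaction the two bonds to hydrogen that break have no such stretch at the saddle point, and these stretches' zero-point energy comes off the barrier.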